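Let me look at what is drawn. The reaction is `Fc1ccc([C:5]([CH:9]=[CH2:4])=[CH2:1])cc1.C[C:7]#[C:2]C#N>>C[C:7]1=[C:2](C#N)[CH2:1][C:5](c2ccc(F)cc2)=[CH:9][CH2:4]1`. The fluoro member starts from `[CH2:4]=[CH:9][C:5](=[CH2:1])F` instead, and I hold the alkyne `C[C:7]#[C:2]C#N` fixed. Two bonds form, C4-C7 and C1-C2. The product is a six-membered ring with the cyano group still on C2 and the methyl group still on C7. The one change sits on C5. That atom forms no new bond. It stands next to C1, a reacting atom, and C9 stands between it and C4. In one member C5 carries a 4-fluorophenyl ring, and in the other it carries a fluorine atom.

What would the structures lead one to expect? From the structures the forecaster reasoned that the cyano group would make the alkyne the electron-poor partner. It reasoned that the diene would donate into the alkyne. It thought that the aryl ring on C5 would raise the diene's occupied orbital and make C1 more nucleophilic toward C2. The fluorine on that ring was thought to be too remote to temper this much. Fluorine directly on C5 should withdraw strongly and leave the diene a poorer donor. The forecaster expected the 4-fluorophenyl member to have the lower barrier. It guessed a size for the gap as well.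

Unless something else is named, barriers are counted from the separated molecules and given in electronic energy, in the gas phase, at ωB97M-V/def2-TZVP//B3LYP-D3(BJ)/def2-SVP. The blind forecast that the 4-fluorophenyl member would have the lower barrier holds: the barrier in electronic energy above the separated molecules at ωB97M-V/def2-TZVP//B3LYP-D3(BJ)/def2-SVP in the gas phase for the 4-fluorophenyl member, 20.9 kcal/mol, is lower than that for the fluoro member, 24.6 kcal/mol. On the size of the gap, the blind forecast of 2.5 kcal/mol for the gap by which the 4-fluorophenyl member would lie below the other, both barriers taken in electronic energy above the separated molecules at ωB97M-V/def2-TZVP//B3LYP-D3(BJ)/def2-SVP in the gas phase, came out 1.2 kcal/mol too small, which counts as a hit.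

Now I write the difference down. The barrier in electronic energy above the separated molecules at ωB97M-V/def2-TZVP//B3LYP-D3(BJ)/def2-SVP in the gas phase of the 4-fluorophenyl member lies 3.7 kcal/mol below that of the fluoro member. Beside it I set one more pair. The barrier in electronic energy above the separated molecules at B3LYP-D3(BJ)/def2-SVP in the gas phase for the fluoro member, 19.4 kcal/mol, is higher than that for the 4-fluorophenyl member, 15.4 kcal/mol.

Next I open each transition state and take the new bonds one at a time. The varied group stands beside C1. The next bond to ask about is C1-C2. C1-C2 at the transition state of the 4-fluorophenyl member, 2.36 Å, is shorter than that bond at the transition state of the fluoro member, 2.42 Å. Now the other end of the diene. The other new bond is C4-C7. C4-C7 at the transition state of the fluoro member, 2.19 Å, is shorter than that bond at the transition state of the 4-fluorophenyl member, 2.25 Å. I set the two new bonds against each other inside each member. C4-C7 at the transition state of the 4-fluorophenyl member, 2.25 Å, is shorter than C1-C2, 2.36 Å. C1-C2 at the transition state of the fluoro member, 2.42 Å, is longer than C4-C7, 2.19 Å.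

Now I need the terms for progress and charge. Charges are IAO charges and bond orders are Wiberg bond orders in the IAO basis, at B3LYP-D3(BJ)/def2-SVP. How far along the path do these saddle points stand? The transition state is early in both members. Where does the step end? The reaction energy in electronic energy between the separate, relaxed molecules of the two sides at ωB97M-V/def2-TZVP//B3LYP-D3(BJ)/def2-SVP in the gas phase for the fluoro member, -63.9 kcal/mol, is higher than that for the 4-fluorophenyl member, -65.3 kcal/mol.

Then the charges on the reacting atoms. The two members are about the same in the charge on C4, the charge on C7 and the charge on C2, all at the transition state. That leaves C1, the atom beside the varied group. The charge on C1 at the transition state of the fluoro member, -0.30 e, is more negative than that at the transition state of the 4-fluorophenyl member, -0.24 e.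

Does the charge on C1 go along with the barrier here?

In this pair the lower barrier in electronic energy above the separated molecules at ωB97M-V/def2-TZVP//B3LYP-D3(BJ)/def2-SVP in the gas phase goes with the less negative charge on C1 at the transition state.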